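`O=C[C@]1(c2ccccc2)C[C@H:6]2[CH:3]=[CH:8][C@@H:7]1[C:4](=O)[O:9]2`

The bonds at stake are C7-C4, C6-O9, C7-C8, C3-C6, C8-C3 and O9-C4, all between labelled atoms of `O=C[C@]1(c2ccccc2)C[C@H:6]2[CH:3]=[CH:8][C@@H:7]1[C:4](=O)[O:9]2>>O=[C:4]=[O:9].O=C[C@]1(c2ccccc2)C[CH:6]=[CH:3][CH:8]=[CH:7]1`. The step drawn here, read from left to right, is a retro-Diels-Alder loss of carbon dioxide from the bicyclic adduct of a 2-pyrone and an alkene.

What does the left side hold? One molecule, built from three six-membered rings that share the bridgehead atoms C6 and C7. Three bridges join these two atoms: the alkene bridge of C3 and C8, the lactone bridge of the carbonyl carbon C4 and the ring oxygen O9, and a carbon bridge of a methylene group and a quaternary carbon.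

What stands at the reacting atoms? C6 bears one hydrogen and the methylene group. C7 bears one hydrogen and the quaternary carbon, which carries a phenyl group and a formyl group. C3 and C8 bear one hydrogen each. C4 carries a carbonyl oxygen in addition to O9.

Which bonds are lost? C7-C4 breaks, and C6-O9 breaks. These are the only two links of the lactone bridge to the rest of the molecule, so C4 and O9 end up in a separate molecule.

What becomes of the bonds that stay? O9-C4 rises to a double bond, which gives carbon dioxide, `O=C=O`. C7-C8 rises to a double bond. C3-C6 rises to a double bond. C8-C3 drops to a single bond. No two atoms that stand apart on the left become bonded.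

What is new in the other product, `O=C[C@@]1(c2ccccc2)[CH:7]=[CH:8][CH:3]=[CH:6]C1`? One six-membered ring of carbon atoms remains, and it now holds a diene running from C6 through C3 and C8 to C7. The quaternary carbon, with its phenyl and formyl groups, stands in that ring between C7 and the methylene group.

In this class one molecule passes through the saddle point; level, geometries and harmonic frequencies: B3LYP-D3(BJ)/def2-SVP, gas phase; both barriers count from the reactant at its lowest located minimum. Vibrations keep half a quantum each even at absolute zero: the zero-point energy; its change on the way to the saddle point goes into the barrier. 31.4 kcal/mol in electronic energy, 28.7 kcal/mol with zero-point energy: a correction of -2.7 kcal/mol. In the 59 reactions counted for this class the median correction is -2.7 kcal/mol, four in five from -2.8 kcal/mol to -2.5 kcal/mol. For a further reaction of the class: its electronic barrier less 2.7 kcal/mol, margin 0.2 kcal/mol: enough in at least four of five counted reactions. Here: 28.7 kcal/mol with the median correction, 28.7 kcal/mol by the calculation: 0.0 kcal/mol apart, inside the margin.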